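Two bonds have to be made in `CC[C:8]#[N+:2][CH2-:7].[CH:3]#[CH:4]>>CC[C:8]1=[N:2][CH2:7][CH:4]=[CH:3]1`: C8-C3 and C7-C4. Nothing is drawn as breaking, and yet the other side of the drawing deserves a look: C3-C4 and N2-C8 each stand as a triple bond on the left and as a double bond on the right. The formal charges drawn on N2 and C7 on the left are gone on the right. The step drawn here, read from left to right, is a 1,3-dipolar cycloaddition of a nitrile ylide to an alkyne. Its product, `CCC1=NCC=C1`, holds a five-membered ring with one nitrogen atom in it and an ethyl group on the ring. One partner, `[CH2-][N+]#CCC`, brings that ethyl group; the other, `C#C`, brings two carbons and their hydrogens.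

How high is the saddle point between these two molecules and that ring? A sceptic stops at the question itself. One saddle point can be quoted as several different barriers, all correct, and a value becomes usable once three things are pinned down: what kind of energy it is, what zero it is counted from, and which method produced it. So the terms come ahead of the value. The level is ωB97M-V/def2-TZVP//B3LYP-D3(BJ)/def2-SVP in the gas phase, the energies are given in electronic energy and a barrier is counted from the separated molecules, unless something else is named. On those terms the calculation finds a barrier that comes to 6.8 kcal/mol above the separated molecules, in electronic energy at ωB97M-V/def2-TZVP//B3LYP-D3(BJ)/def2-SVP in the gas phase.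

Is that value tied to the method? The test is plain: keep the structures and change only the method for the energy. On the geometries optimised at B3LYP-D3(BJ)/def2-SVP, the saddle point's and those of the minima on both sides, the barrier in electronic energy above the separated molecules in the gas phase comes to 4.5 kcal/mol at B3LYP-D3(BJ)/def2-SVP, 3.4 kcal/mol at B3LYP-D3(BJ)/6-31G(d), 5.6 kcal/mol at B3LYP-D3(BJ)/def2-TZVP, 6.4 kcal/mol at ωB97X-D/def2-SVP and 6.8 kcal/mol at ωB97M-V/def2-TZVP.

A list of values invites a further question: how far does each stand from the level that produced the geometries? Two of the levels keep the functional of the optimisation and swap the basis set. For one of them, with B3LYP-D3(BJ)/def2-SVP as the reference, B3LYP-D3(BJ)/6-31G(d)//B3LYP-D3(BJ)/def2-SVP gives a barrier, counted from the separated molecules, that is 1.1 kcal/mol lower, in electronic energy in the gas phase. For the other, with B3LYP-D3(BJ)/def2-SVP as the reference, B3LYP-D3(BJ)/def2-TZVP//B3LYP-D3(BJ)/def2-SVP gives a barrier, counted from the separated molecules, that is 1.1 kcal/mol higher, in electronic energy in the gas phase. A third level keeps the basis set and swaps the functional. There, with B3LYP-D3(BJ)/def2-SVP as the reference, ωB97X-D/def2-SVP//B3LYP-D3(BJ)/def2-SVP gives a barrier, counted from the separated molecules, that is 1.9 kcal/mol higher, in electronic energy in the gas phase.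

One thing remains to be asked, and it concerns the far end of the path: what does the step lead to once the saddle point is passed? The step shows a reaction energy of -94.4 kcal/mol between the minima at the two ends of the path, in electronic energy at ωB97M-V/def2-TZVP//B3LYP-D3(BJ)/def2-SVP in the gas phase. It has a reaction energy of -90.8 kcal/mol between the minima at the two ends of the path, in electronic energy at B3LYP-D3(BJ)/def2-SVP in the gas phase.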